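In `COC(OC)/[N:1]=[CH:4]/[N:6](C)[C:3](C)=O>>COC(OC)[N:1](/[CH:4]=[N:6]/C)[C:3](C)=O`, C3-N1 has to form and C3-N6 has to break.

As drawn, from left to right, this step is a 1,3-shift of an acyl group between the two nitrogens of an amidine.

What does the reactant hold? It is an amidine in which C4 bears one hydrogen and stands between N1 and N6. N1 is joined to C4 by a double bond and carries a dimethoxymethyl group, whose carbon bears two methoxy groups and one hydrogen. N6 is joined to C4 by a single bond and carries a methyl group and an acetyl group.

What sits at the carbon that changes partners? C3 is the carbonyl carbon of the acetyl group, and it bears a methyl group and a doubly bonded oxygen.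

What is new in the product? The new C3-N1 bond puts the acetyl group on N1, which now bears that group and the dimethoxymethyl group. N6-C4 rises to a double bond, C4-N1 drops to a single bond, and N6 now bears the methyl group alone.

On geometries from B3LYP-D3(BJ)/def2-SVP throughout: electronic energies in the gas phase, with barriers from the reactant at its lowest located minimum. 40.1 kcal/mol at B3LYP/def2-SVP, 39.0 kcal/mol at B3LYP-D3(BJ)/def2-SVP: this step's barrier moves by -1.1 kcal/mol between the two. In its class 86 steps are computed alike, median move -0.2 kcal/mol; between -1.0 kcal/mol and +0.7 kcal/mol fall eight of ten moves: this step lies under the lower end of that span. A small median move, -0.2 kcal/mol: the allowance is what to mind; for a next step computed alike expect the barrier at B3LYP-D3(BJ)/def2-SVP within 0.9 kcal/mol of its barrier at B3LYP/def2-SVP plus the class's median: no fewer than eight of ten counted steps lay within the allowance. By themselves this step's two barriers differ by 1.1 kcal/mol; adding the median gives 39.9 kcal/mol and leaves 0.9 kcal/mol: within the allowance; the allowance is the greater distance from the median to an end of the span, so a step past the end nearer the median may still lie within it. This step is itself among the 86 steps counted.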